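Which bonds are made and broken in `C[C@H]1O[C@H:6]1[CH2:5][OH:8]>>C[C@H]1O[CH2:6]1.[O:8]=[CH2:5]`, and what do I allow for on its barrier between two kinds of calculation?

In this one step C6-H8 has to form, while O8-H8 and C6-C5 have to break. By its class are meant the steps of two public data sets, computed anew, that share its pattern of bonds formed, broken and changed in order between the same elements. Now let us read the reactant atom by atom, as drawn. It is an epoxy alcohol, one molecule with a three-membered epoxide ring made of one oxygen and two carbons. One of the ring carbons carries a methyl group and a hydrogen, and none of its bonds is on the list of changes. The other ring carbon is C6, one of the reacting atoms. It is bonded to the ring oxygen, to the methyl-bearing ring carbon, to one hydrogen and to C5. C5 stands outside the ring as a methylene carbon, so it bears two hydrogens, and its remaining bond goes to the hydroxyl oxygen O8. O8 bears H8, the hydrogen that changes partner in this step: the bond to O8 is given up, and H8 ends on C6. The ring bonds at C6 are absent from the list of changes, and so are the two hydrogens on C5. C5-O8 rises to a double bond. At the saddle point C6, C5, O8 and H8 form a ring of four atoms. Two molecules come out of the one reactant. The first is methyloxirane, `C[C@@H]1[CH2:6]O1`, in which C6 now bears the former H8 where C5 stood. The second is formaldehyde, `[CH2:5]=[O:8]`, whose new double bond joins C5 to O8, an oxygen that now bears no hydrogen.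

Counted from the minimum at the reactant end of the path: electronic energies, gas phase, geometries from B3LYP-D3(BJ)/def2-SVP throughout. The barrier of this step: 96.8 kcal/mol at B3LYP/def2-SVP; 96.8 kcal/mol at B3LYP-D3(BJ)/def2-SVP; the move, 0.0 kcal/mol. Eight of ten of the 194 steps of its class computed alike show a move between -0.4 kcal/mol and +0.4 kcal/mol, with a median of 0.0 kcal/mol: this step lies inside that span. The class's median move, 0.0 kcal/mol, is small: what counts on a next step of this class computed alike is the allowance: the barrier at B3LYP/def2-SVP with the median added came within 0.4 kcal/mol of the barrier at B3LYP-D3(BJ)/def2-SVP in eight of ten or more of these steps. On this step itself 96.8 kcal/mol with the median added gives 96.8 kcal/mol, 0.0 kcal/mol from the 96.8 kcal/mol at B3LYP-D3(BJ)/def2-SVP: within that allowance; with nothing added the two barriers lie 0.0 kcal/mol apart; this step is one of the 194 steps counted.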